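What can I read off this step from its structures alone, atom by atom?

Start with the groups at the reacting atoms, and for that you need the drawing: `[CH:4]#[N+:2][NH-:5].CC(=O)N(C)[C:9](C)=[CH2:7]>>CC(=O)N(C)[C@:9]1(C)[CH:4]=[N:2][NH:5][CH2:7]1`. As drawn, from left to right, this step is a 1,3-dipolar cycloaddition of a nitrile imine to an alkene. The nitrile imine is `[CH:4]#[N+:2][NH-:5]`, a chain of three heavy atoms: C4 at one end carries one hydrogen, N2 in the middle carries the positive formal charge, and N5 at the other end carries one hydrogen and the negative formal charge. The alkene is `CC(=O)N(C)[C:9](C)=[CH2:7]`. Its C7 end is a methylene end with two hydrogens. Its other end, C9, bears a methyl group and an amide nitrogen. On the product side stands one molecule, `CC(=O)N(C)[C@:9]1(C)[CH:4]=[N:2][NH:5][CH2:7]1`, with a five-membered ring made of C9, C4, N2, N5 and C7. Two bonds are new there: C4-C9 forms and N5-C7 forms. No bond is lost outright. C9-C7 drops to a single bond. C4-N2, a triple bond in the drawing of the nitrile imine, is a double bond in the product. The formal charges on N2 and N5 are gone from the drawing, and C9 is drawn with one defined configuration.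

Throughout this class two molecules become one; for both reaction energies the reactant side's energy is taken off the product side's: a difference between the separate, relaxed molecules of the two sides; energies, geometries and harmonic frequencies alike come from B3LYP-D3(BJ)/def2-SVP, gas phase; each species counts as an ideal gas at 1 atm, 298.15 K. This step has an electronic reaction energy of -56.6 kcal/mol; in free energy it stands at -36.6 kcal/mol: a correction of +20.0 kcal/mol. The entropy term alone comes to +15.4 kcal/mol: the product is one molecule where two moved and turned freely, and that motion is now vibration; beside the entropy term stands +4.6 kcal/mol of zero-point energy and thermal enthalpy. Taking every class together, over 22,021 computed steps in which two molecules become one, none larger than 28 non-hydrogen atoms, the middle one of the corrections is +18.1 kcal/mol; four in five stay between +16.1 kcal/mol and +19.7 kcal/mol; so a step of no known class is estimated by its electronic reaction energy plus 18.1 kcal/mol, with 2.0 kcal/mol as the margin. That margin comes from the classes counted, most of them cycloadditions, and does not hold for every class: many steps that join two molecules add only about 15 kcal/mol. The 324 steps counted for this class have their median correction at +19.0 kcal/mol, and four in five of the corrections lie between +18.1 kcal/mol and +20.4 kcal/mol; the step told here stands inside that range. The reaction energy in free energy of a further step of this class is estimated by its electronic reaction energy plus 19.0 kcal/mol, the margin being 1.4 kcal/mol, that range's farthest reach from its median; such a margin covers the correction alone and says nothing of how accurate either reaction energy is. For this step the coarser estimate is -38.5 kcal/mol, the computed value -36.6 kcal/mol: 1.9 kcal/mol away, inside the coarser rule's margin of 2.0 kcal/mol. By the class's rule the estimate is -56.6 kcal/mol plus 19.0 kcal/mol, or -37.6 kcal/mol: a gap of 1.0 kcal/mol to the computed -36.6 kcal/mol, inside that rule's margin of 1.4 kcal/mol; of the two the class's rule lands nearer.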